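Let us put on the board what the forecaster could see, and what not. It had the two drawings, `CC[C@H:1]([O:6][CH3:8])[CH3:3]>>CC[CH:1]=[O+:6][CH2-:8].[CH4:3]`, the list of bonds that change, and nothing from the calculation: no length, no bond order, no energy.

We read the drawings ourselves. The reactant `CC[C@@H:1]([CH3:3])[O:6][CH3:8]` is an ether. C1 carries an ethyl group, the methyl carbon C3 and O6, and O6 carries the methyl carbon C8, to which H8 is attached. On the product side we find `[CH2-:8][O+:6]=[CH:1]CC` and `[CH4:3]`. C1-C3 breaks, C8-H8 breaks, and C3-H8 forms. In the drawn product C1-O6 rises to a double bond, O6 has a formal positive charge and C8 a formal negative one. The reacting atoms C1, O6, C8, H8 and C3 make a ring of five atoms at the transition state.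

Now the forecast. The forecaster reasoned that two strong single bonds are given up while only one strong bond to hydrogen and some partial pi bonding come back. It thought that the methyl group would have to detach almost entirely before it could accept the hydrogen, and that no low-lying orbital would help the exchange. The lone pair on oxygen and the ethyl group were expected to give some support at C1, and the forecaster judged that neither would change the picture. From this it expected a very demanding climb. For the geometry, the forecaster pictured the bond between C1 and the methyl carbon as largely broken. The bond from C8 to the hydrogen should be noticeably stretched, the forecaster argued, because the product lies so high. With the heavy-atom bond almost gone and the hydrogen partly moved, the forecaster concluded that the transition state would be late.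

Bond orders (Wiberg, IAO basis) and IAO charges are ours, at B3LYP-D3(BJ)/def2-SVP on the geometries of the data set of Grambow, Pattanaik and Green, as is any energy named at that level. The saddle point and the energies at B97-D3/def2-mSVP are that set's own: electronic energies in the gas phase, each side as the set optimised it, the molecules of a side together as one complex. The set checked that the motion of the imaginary mode fits the bonds that change, and it reports no path followed down from the saddle point.

We take the geometry before anything else, beginning with the bond between the two carbons. The optimised structures have C1-C3 at 1.53 Å in the reactant and C1-C3 at 2.46 Å at the transition state. For this distance, the forecast of 2.50 Å for C1-C3 was 0.04 Å too long, which counts as a hit.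

Next the hydrogen and the carbon it is drawn on in the reactant. We find C8-H8 at 1.11 Å in the reactant and C8-H8 at 1.40 Å at the transition state. The forecast of 1.30 Å for C8-H8 was 0.10 Å too short, which counts as a hit. On the other side of the hydrogen, C3-H8 at the transition state, 1.38 Å, and C8-H8, 1.40 Å, are about the same.

Then the energies. The reverse reaction has a reverse barrier of 20.2 kcal/mol above the products' complex. Between the two sides the calculation gives a 59.6 kcal/mol reaction energy. In the forward direction we have a barrier of 79.8 kcal/mol above the reactant. Here the blind forecast of 95.0 kcal/mol for the barrier was 15.2 kcal/mol too high.

What remains is how far each bond has come at the saddle point, and for that we turn to the bond orders. For the two bonds to hydrogen: C3-H8 has made 51% of its change in bond order at the transition state, and C8-H8 has made 51% of its change in bond order. For the carbon-carbon bond, C1-C3 has made 65% of its change in bond order. The carbon-oxygen bond of the ring appears as C1-O6 with a bond order of 1.25. On average the three forming and breaking bonds stand at 56% of their change in bond order. As to the look of the transition state, the blind forecast that the transition state would be late does not hold: the saddle point is central.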